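The forecaster thought at a glance that the five-membered ring carrying two exocyclic double bonds would be the feature to start from. Let us write the whole step on the board and read it slowly: `C1C[C:8](=[CH2:5])[C:2](=[CH2:9])C1.CC(=O)[C:7]#[CH:4]>>CC(=O)[C:7]1=[CH:4][CH2:5][C:8]2=[C:2](CCC2)[CH2:9]1`.

As drawn, from left to right, this step is a Diels-Alder reaction with an alkyne as the dienophile.

Turning an acyl group about its bond to the alkyne carbon can give more than one saddle point, and only one of them is given here, so its barrier is not shown to be the lowest; in a check of twelve reactions of ester and ketone alkynes (b3lyp-d3bj with def2-svp, three starts each, one group turned) two or three were found, the next about as high as the lowest on ten.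

To name the players, partner A is `[CH2:5]=[C:8]1CCC[C:2]1=[CH2:9]`, which bears C2, C5, C8 and C9, and partner B is `[CH:4]#[C:7]C(C)=O`, which bears C4 and C7. Now we walk through the labels. In partner A, C8 and C2 are neighbouring ring carbons, C5 is the methylene end on C8, and C9 is the methylene end on C2. In partner B, C4 carries a hydrogen and C7 carries the acetyl group, with a triple bond between them. Two bonds form, C5-C4 and C9-C7, and a new six-membered ring closes in the product. C5-C8 and C2-C9 each drop to a single bond, and C8-C2 rises to a double bond. The acetyl group ends up on a ring double bond.

Let us stay with the forecaster for a while, seeing only these drawings. The forecaster reasoned that the acetyl group would withdraw electron density from the triple bond. It reasoned that C4, the carbon remote from that group, should be the more electrophilic end, and that C5 should engage it first. The forecaster judged that the acetyl group on C7 would delay the bonding of C7 to C9. The forecaster concluded that C5-C4 would be noticeably shorter than C9-C7 at the transition state, with both still beyond a full single bond.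

On the height of the climb, the forecaster argued that the ring would spare the diene the conformational cost of an open chain. It expected an alkyne to be somewhat less reactive than the corresponding alkene. The forecaster reasoned that turning two molecules into one would cost entropy, and that this should push the free-energy barrier well above the electronic one. On the position of the transition state, the forecaster judged that the forming bonds would be a good way in, and it concluded that the position should be central.

Now we go to the calculation, starting with the saddle point itself, which has a single imaginary frequency of 421i cm-1. At the unsubstituted alkyne carbon the optimised structure has C5-C4 at 2.10 Å at the transition state. The forecast of 2.18 Å for C5-C4 is 0.08 Å longer than the calculated value and counts as a hit. At the carbon bearing the acetyl group we read C9-C7 at 2.54 Å. The forecast of 2.40 Å for C9-C7 is 0.14 Å shorter than the calculated value and counts as a hit. For a yardstick we write down C5-C4 at 1.50 Å at the product end of the path and C9-C7 at 1.51 Å.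

By bond order is meant the Wiberg bond order in the IAO basis, by charge the IAO charge. With that fixed, we ask how far the bonds have come. The two new bonds carry a C5-C4 bond order of 0.39 at the transition state and a C9-C7 bond order of 0.19. Inside partner A we find a C8-C2 bond order of 1.25, next to a C5-C8 bond order of 1.48 and a C2-C9 bond order of 1.61. The alkyne of partner B stands at a C4-C7 bond order of 2.45. C5-C4 stands at 38% of its change in bond order, and C9-C7 stands at 18% of its change in bond order. On average the two forming bonds stand at 28% of their change in bond order. The blind forecast that the transition state would be central does not hold: this is an early transition state. C5-C4 is further along than C9-C7 at the transition state, and the path runs in one stage.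

We come to the energies now. The level is B3LYP-D3(BJ)/def2-SVP in the gas phase, the energies are given in free energy (low modes after Grimme, 1 atm) and a barrier is counted from the separated molecules, unless something else is named. Across the whole step the calculation has a -55.7 kcal/mol reaction energy between the separate, relaxed molecules of the two sides, in free energy (low modes after Grimme, 1 atm) at B3LYP-D3(BJ)/def2-SVP in the gas phase. Turning to the frontier orbitals, the gap from the HOMO of partner A to the LUMO of partner B, 4.3 eV, is smaller than the gap from the HOMO of partner B to the LUMO of partner A, 6.4 eV.

What does the saddle point cost each partner? The 12.5 kcal/mol of electronic energy to distort partner A, the 10.5 kcal/mol of electronic energy to distort partner B and the electronic interaction energy of -15.0 kcal/mol between them add up to the barrier of 8.0 kcal/mol in electronic energy above the separated molecules at B3LYP-D3(BJ)/def2-SVP in the gas phase. Side by side, the electronic distortion energy of partner B at B3LYP-D3(BJ)/def2-SVP in the gas phase, 10.5 kcal/mol, is smaller than that of partner A, 12.5 kcal/mol. The remaining entry on the board is a barrier of 22.5 kcal/mol above the separated molecules, in free energy (low modes after Grimme, 1 atm) at B3LYP-D3(BJ)/def2-SVP in the gas phase. The blind forecast of 25.0 kcal/mol for the barrier in free energy (low modes after Grimme, 1 atm) above the separated molecules at B3LYP-D3(BJ)/def2-SVP in the gas phase lies 2.5 kcal/mol over the calculated value. With the geometries unchanged, a better level, ωB97M-V/def2-TZVP, gives this step an electronic barrier of 15.2 kcal/mol.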